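Notes, bromoketene plus aldehyde: `O=[C:3]=[CH:1]Br.CCOC[CH:6]=[O:2]>>CCOC[C@@H:6]1[C@H:1](Br)[C:3](=O)[O:2]1`.

Left side first. Bromine and one hydrogen sit on C1, and C1 is doubly bonded to C3. C3 carries the ketene oxygen through another double bond, so it has two double bonds and no substituent of its own. The aldehyde `CCOC[CH:6]=[O:2]` has C6 doubly bonded to O2. C6 also bears one hydrogen and a methylene group, and that methylene carries an ethoxy group. So the ether oxygen stands two bonds from C6 and is bonded to none of the atoms that change their bonding here.

Which atoms end up joined? The product `CCOC[C@H:6]1[O:2][C:3](=O)[C@H:1]1Br` answers that. It contains a four-membered lactone ring of three carbons and one oxygen. Walk round that ring: C6 to C1, C1 to C3, C3 to O2, and O2 back to C6.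

C1-C6 forms, joining the bromine-bearing carbon of the ketene to the former aldehyde carbon. C3-O2 forms, joining the ketene's carbonyl carbon to the aldehyde oxygen. So two bonds form, one between carbons and one between carbon and oxygen. C1-C3 drops to a single bond, and C6-O2 drops to a single bond.

The ketene oxygen stays on C3, still doubly bonded, and is the lactone carbonyl oxygen in the product. C3 then has three neighbours: C1, O2 and that carbonyl oxygen. O2 ends up as the ring oxygen, with single bonds to C3 and C6. C1 and C6 each keep their hydrogen, bromine stays on C1, and the ethoxymethyl chain stays on C6, so these two substituents sit on neighbouring ring carbons. Nothing leaves: every atom of both partners is in the product. C1 and C6 are both stereocentres in the product, each with its configuration as drawn.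

Energies are electronic, at B3LYP-D3(BJ)/def2-SVP; the barrier is counted from the complex of the two partners; each number in a solvent rests on single points at the gas-phase geometries and is set against the gas phase; 0.5 kcal/mol or less counts as about the same.

The step has a barrier of 22.4 kcal/mol in the gas phase.

For acetonitrile, the conductor-like model lowers the barrier by 1.7 kcal/mol; SMD lowers it by 2.9 kcal/mol.

For toluene, the conductor-like model lowers the barrier by 0.9 kcal/mol; SMD lowers it by 1.7 kcal/mol.

Acetonitrile leaves the barrier 0.8 kcal/mol below where toluene leaves it, both in the conductor-like model.

By charge is meant the IAO charge.

The labelled atoms as drawn are C1, C3, C6 and O2: C1-C6 forms, C3-O2 forms, C1-C3 drops to a single bond and C6-O2 drops to a single bond.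

Signs aside, the labelled atoms bear 0.12 e less charge at the transition state than at the reactant end of the path.

Take the 7,221 steps computed alike whose labelled atoms bear over 0.10 e less charge, signs aside, at the transition state: in every 100 of them acetonitrile in the conductor-like model lowers the barrier in 31, leaves it about the same in 37 and raises it in 32; this step is among the 31 with the lower barrier; in SMD acetonitrile lowers this step's barrier.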